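On the board we have `c1ccc(-c2ccc(cc2)C(c2cc(n(-[c:9]3[cH:5][n:4](nc3)O)c2)C(C(F)(F)F)=O)=O)cc1.[CH3:7]>>c1c(C(=O)C(F)(F)F)n(cc1C(c1ccc(cc1)-c1ccccc1)=O)[C:9]1C=N[N:4](O)[C@H:5]1[CH3:7]`. The forecaster pictured the methyl radical attacking C5, next to the N4 that bears the hydroxyl group. It reasoned that C5 would turn tetrahedral and that the unpaired electron would move onto C9.

The change drawn is an addition of a small carbon radical to a ring carbon of a five-membered aromatic ring.

In the drawing N4 carries a hydroxyl group and C9 carries the pyrrole nitrogen. C5-C7 forms and no bond breaks. In the product C5 holds the methyl group and a hydrogen, and C9 is drawn as the radical centre.

Now let us follow the forecaster on the height of the barrier. The forecaster argued that the costs would be a partial loss of aromatic stabilisation and the pyramidalisation of C5. It expected the new carbon-carbon bond to offset them. The forecaster compared the step with methyl radical addition to benzene. It reasoned that the five-membered ring would have less aromatic stabilisation to lose, so the barrier should sit a little below that of benzene. The radical at C9 should be well stabilised, since it would be delocalised into the adjacent carbon-nitrogen double bond and would receive help from the lone pair of the pyrrole nitrogen. The forecaster thought the two acyl groups on the pyrrole ring would reduce that donation somewhat. It judged the methyl radical to be weakly nucleophilic, so a slightly electron-poor ring should suit it. The forecaster thought the hydroxyl-bearing N4 should slightly oppose that by making C5 somewhat enamine-like, but it mistook the carbon, since enamine-type donation from N4 mainly enriches C9. It thought long-range attraction in the large substrate might trim the barrier slightly. The forecaster expected a clearly exothermic step with an early transition state. It reasoned that the forming bond should be long there, short of a van der Waals contact but far from the final bond.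

Now we turn to the calculation. For what comes next, barriers count from the separated molecules, in gas-phase electronic energy. The energies and structures were obtained with a neural network potential named OrbMol v2.

How high is the climb? The calculation shows a barrier of 6.7 kcal/mol. The blind forecast of 8.0 kcal/mol for the barrier proved 1.3 kcal/mol too high. The barrier is that of one starting conformer.

For the two sides of the drawing we have a reaction energy that comes to -25.2 kcal/mol between the separate, relaxed molecules of both sides.

Next we look at the two ring bonds at C5. Toward C9 we have C9-C5 measuring 1.38 Å at the path's start, C9-C5 at 1.41 Å in the transition structure and C9-C5 at 1.50 Å at the product end. Toward N4 we have N4-C5 of length 1.34 Å at the reactant end, N4-C5 at 1.36 Å at the saddle and N4-C5 at 1.48 Å at the product end.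

Then we turn to the methyl carbon and C5, with C5-C7 measuring 1.53 Å at the path's end and C5-C7 at 2.21 Å at the transition state. The forecast of 2.29 Å for C5-C7 ended up 0.08 Å too long. The potential approximates ωB97M-V in def2-TZVPD. A fit to DFT on like steps raised the energy of the separated reactants by four tenths of a kcal/mol.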